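Bonds have to be made and broken in `Cc1ccc(C[S:9][O:3][CH2:2][C:7]#[CH:8])cc1>>Cc1ccc(C[S@:9]([CH:8]=[C:7]=[CH2:2])=[O:3])cc1`. C8-S9 forms and C2-O3 breaks. The step drawn here, read from left to right, is a [2,3]-sigmatropic rearrangement of a propargylic sulfenate to an allenyl sulfoxide. The reactant is an open-chain molecule in which the sulfur atom S9 is bonded to two neighbours: the oxygen O3 and a methylene carbon that leads into a benzene ring. That ring carries a methyl group para to the methylene carbon. The ring, the methyl group and the methylene carbon are outside the set of reacting atoms and stand unchanged on both sides of the arrow. O3 links S9 to C2, a methylene carbon with two hydrogens. C2 is bonded to C7, and C7 is joined by a triple bond to C8, the terminal alkyne carbon, which bears one hydrogen. S9, O3, C2, C7 and C8 thus make up a chain of five reacting atoms, with S9 and C8 at its two ends. The new bond C8-S9 joins those ends, and at the saddle point the reacting atoms form a ring of five atoms. With C2-O3 lost, O3 is bonded to sulfur alone, and O3-S9 rises to a double bond. S9 now bears O3, C8 and the benzylic methylene carbon, and the product is drawn with a defined configuration at S9. C7-C2 rises to a double bond, and C8-C7, a triple bond in the reactant, is a double bond in the product. C8, C7 and C2 now form an allene: C7 bears two double bonds, C2 is a terminal methylene end, and C8 bears sulfur and one hydrogen. Barriers from the reactant at its lowest located minimum, in electronic energy, in the gas phase, on geometries optimised at B3LYP-D3(BJ)/def2-SVP. Between M06-2X/def2-TZVP and ωB97M-V/def2-TZVP this step's barrier moves by -1.7 kcal/mol: from 24.4 kcal/mol to 22.7 kcal/mol. For that change the class's median is -1.8 kcal/mol over 66 steps computed alike; eight of ten lie between -2.5 kcal/mol and -1.5 kcal/mol; this step lies inside that span. In eight of ten or more of these steps the class's median, added to the barrier at M06-2X/def2-TZVP, gave the barrier at ωB97M-V/def2-TZVP to within 0.7 kcal/mol: on a next step of the class computed alike allow for that much. On this step itself 24.4 kcal/mol with the median added gives 22.6 kcal/mol, 0.1 kcal/mol from the 22.7 kcal/mol at ωB97M-V/def2-TZVP: within that allowance; taken as it is, the barrier at M06-2X/def2-TZVP misses that at ωB97M-V/def2-TZVP by 1.7 kcal/mol; this step is itself among the 66 steps counted.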